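`COCc1cccc([C:2]#[N+:7][S-:4])c1.[CH:5]#[CH:9]>>COCc1cccc(-[c:2]2[n:7][s:4][cH:9][cH:5]2)c1`

`CCC(=O)c1cccc([C:2]#[N+:7][S-:4])c1.[CH:5]#[CH:9]>>CCC(=O)c1cccc(-[c:2]2[n:7][s:4][cH:9][cH:5]2)c1`

The two reactions drawn here belong to one class: read from left to right, each is a 1,3-dipolar cycloaddition of a nitrile sulfide to an alkyne.

The single change between the two drawings is one group on the benzene ring. The methoxymethyl member carries a methylene linked through oxygen to a methyl; the propanoyl member carries a ketone carbonyl bonded to the ring on one side and to an ethyl chain on the other. Both groups stand meta to the ring carbon that bears C2. That places them further off: on neither an atom that gains a bond nor the neighbour of one. The rest of the drawing is common to both members. In the aryl nitrile sulfide, C2 is joined to the ring and by a triple bond to N7, which has a formal positive charge, and N7 is bonded to S4, which has a formal negative charge. The other partner is acetylene, with a triple bond from C5 to C9 and one hydrogen on each carbon. Two bonds form, C2-C5 and S4-C9, and no bond is drawn as breaking. C2-N7 and C5-C9 are drawn as triple in the reactants and as ring bonds in the product. Each product is an isothiazole: a five-membered ring of three carbons, one nitrogen and one sulfur, with nitrogen and sulfur adjacent. The benzene ring stays on C2, and the changed group stays where it was on that ring.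

Each structure is the one optimised at B3LYP-D3(BJ)/def2-SVP, whatever the level of its energy; gaps of 1.0 kcal/mol or less are left uncalled; the barriers are told in electronic energy, in the gas phase; both members' barriers are counted from the separated molecules.

The methoxymethyl member's barrier stands at 12.2 kcal/mol and the propanoyl member's at 13.9 kcal/mol at B3LYP/def2-SVP; the gap is 1.7 kcal/mol, and the lower barrier is the methoxymethyl member's.

The barriers at B3LYP-D3(BJ)/def2-SVP are 6.3 kcal/mol for the methoxymethyl member and 7.6 kcal/mol for the propanoyl member: the methoxymethyl member has the lower one, by 1.3 kcal/mol.

From B3LYP/def2-SVP to B3LYP-D3(BJ)/def2-SVP the methoxymethyl member's barrier moves by -5.9 kcal/mol and the propanoyl member's by -6.3 kcal/mol; with its sign, as the propanoyl member's barrier less the methoxymethyl member's, the gap reads +1.7 kcal/mol and then +1.3 kcal/mol: a move of 0.4 kcal/mol.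

Across 312 counted pairs of 247 reactions in this class, a gap moves by 0.3 kcal/mol in the median where a barrier moves by 7.7 kcal/mol (sizes alone), and by 0.8 kcal/mol or less in eight pairs of ten; among the 111 pairs with a called gap at B3LYP/def2-SVP the order is the same at B3LYP-D3(BJ)/def2-SVP for 79, the other way round for 5 and too close to call for 27; this pair is among those counted.

Where a further pair of the class comes in, take the gap at B3LYP/def2-SVP as the estimate of the gap at B3LYP-D3(BJ)/def2-SVP, usually to within 0.8 kcal/mol; against a gap's 0.3 kcal/mol, a barrier's own median move is 7.7 kcal/mol: twice as much or more; these numbers leave aside how near either level comes to the truth.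

The gap of this pair moves by 0.4 kcal/mol, which lies within the 0.8 kcal/mol of eight in ten; the order of the two holds, with the methoxymethyl member the lower at B3LYP/def2-SVP as at B3LYP-D3(BJ)/def2-SVP.

How often such an estimate holds was counted on some computed cases of the class; for further cases it may hold less often.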